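`[CH:9]#[CH:6].Brc1ccc(O[BH:8]Oc2ccc(Br)cc2)cc1`

B8 is the reacting boron: it carries H8 and two oxygen atoms, and each oxygen leads to a six-membered benzene ring with a bromine para to that oxygen. In the other molecule, C9 and C6 are joined by a triple bond, and each carries one hydrogen of its own and nothing more. The reaction as drawn is `[CH:9]#[CH:6].Brc1ccc(O[BH:8]Oc2ccc(Br)cc2)cc1>>Brc1ccc(O[B:8](Oc2ccc(Br)cc2)[CH:9]=[CH2:6])cc1`. As drawn, from left to right, this step is a hydroboration of an alkyne by a free monomeric borane, boron and hydrogen adding to one side over four centres.

Two neutral molecules meet here. One is ethyne, whose two ends are alike as drawn, so the labels C9 and C6 alone tell them apart. The other is the borane with two para-bromophenoxy groups, in which boron has three neighbours and one of them is a hydrogen. Four atoms carry the change: B8, H8, C9 and C6. C9-B8 forms, joining the boron to one end of the alkyne. C6-H8 forms at the other end, and that hydrogen comes from boron: B8-H8 breaks. The C9-C6 link, a triple bond in ethyne, is drawn as a double bond in the product. What is new in the product is a vinyl group on boron: B8 bears C9 where it bore H8, C9 bears B8 and its own hydrogen, and C6 is a methylene end with the former H8 and its original hydrogen.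

Electronic energies in the gas phase, barriers from the separated molecules; both levels on geometries from B3LYP-D3(BJ)/def2-SVP. Between B3LYP-D3(BJ)/def2-SVP and B3LYP-D3(BJ)/def2-TZVP this step's barrier moves by +5.5 kcal/mol: from 21.8 kcal/mol to 27.3 kcal/mol. Among the 67 steps of its class computed alike the median move is +4.1 kcal/mol; between +3.5 kcal/mol and +5.6 kcal/mol lie eight of ten: this step lies inside that span. What to allow for on a next step of this class computed alike: 1.5 kcal/mol around the barrier at B3LYP-D3(BJ)/def2-SVP with the class's median added, as in eight of ten or more of these steps. Left as it stands, this step's 21.8 kcal/mol at B3LYP-D3(BJ)/def2-SVP lies 5.5 kcal/mol from its barrier at B3LYP-D3(BJ)/def2-TZVP; once the median is added the distance is 1.4 kcal/mol (the sum: 25.9 kcal/mol): within the allowance. This step is one of the 67 steps counted.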